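In `C[C:1](=[CH2:7])[CH-:4][N+:3](c1ccc(Br)cc1)=[CH2:8]>>C[C:1]1=[CH:4][N:3](c2ccc(Br)cc2)[CH2:8][CH2:7]1` the one bond to make is C8-C7, and no bond has to be broken outright. As drawn, from left to right, this step is a 1,5-electrocyclisation of a C-vinyl azomethine ylide. The reactant, `[CH2:7]=[C:1](C)[CH-:4][N+:3](=[CH2:8])c1ccc(Br)cc1`, is an open chain with two methylene ends, C7 and C8. C8 is double-bonded to N3, which carries the formal plus charge and a para-bromophenyl group. N3 is joined to C4, a carbon with one hydrogen and the formal minus charge. C4 is joined to C1, which carries a methyl group and is double-bonded to C7. In the same step, N3-C8 drops to a single bond, C1-C7 drops to a single bond, and C4-C1 rises to a double bond. New in the product, `C[C:1]1=[CH:4][N:3](c2ccc(Br)cc2)[CH2:8][CH2:7]1`, is a five-membered ring of N3, C4, C1, C7 and C8, closed through C8-C7, with no formal charge on N3 or C4. On geometries from B3LYP-D3(BJ)/def2-SVP throughout: electronic energies in the gas phase, with barriers from the reactant at its lowest located minimum. This step's barrier reads 7.9 kcal/mol at B3LYP-D3(BJ)/def2-SVP and 8.1 kcal/mol at ωB97M-V/def2-TZVP, a move by +0.2 kcal/mol. The class's own record, 102 steps computed alike: a median move of -1.5 kcal/mol, eight of ten from -1.9 kcal/mol to -0.5 kcal/mol: this step lies over the upper end of that span. For a next step computed alike expect the barrier at ωB97M-V/def2-TZVP within 1.0 kcal/mol of its barrier at B3LYP-D3(BJ)/def2-SVP plus the class's median: eight of ten or more of the counted steps lay inside. Taken as it is, this step's barrier at B3LYP-D3(BJ)/def2-SVP misses the one at ωB97M-V/def2-TZVP by 0.2 kcal/mol; once the median is added the distance is 1.7 kcal/mol (the sum: 6.4 kcal/mol): outside the allowance; for this one step adding the median widens the miss. This step is one of the 102 steps counted.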